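Let us begin with what our forecaster had on the board: the structures, the bonds that change, the level and the medium, and no number of the calculation at all. We write the step out as `Cl[C:2]#[N+:3][N-:7]c1ccccc1.C[C:5]#[CH:8]>>C[c:5]1[n:7](-c2ccccc2)[n:3][c:2](Cl)[cH:8]1`.

As drawn, from left to right, this step is a 1,3-dipolar cycloaddition of a nitrile imine to an alkyne.

First, who is who: partner A is `Cl[C:2]#[N+:3][N-:7]c1ccccc1`, which bears C2, N3 and N7, and partner B is `[CH:8]#[C:5]C`, which bears C5 and C8. In partner A the chlorine sits on C2, C2 is triply bonded to N3, and N3 is bonded to N7. N3 carries the formal positive charge, while N7 carries the formal negative charge and the phenyl ring. Partner B has the methyl group on C5 and a hydrogen on C8. Two bonds must form, C2-C8 and N7-C5, and they close a five-membered ring with chlorine on C2, phenyl on N7 and methyl on C5.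

The forecaster reasoned that C2 would be the electrophilic end of partner A and N7 its nucleophilic end. It reasoned that the chlorine would make C2 a good acceptor. It reasoned that the methyl group would push electron density toward C8. The forecaster concluded that C2-C8 would join the best donor to the best acceptor. It expected N7-C5 to be slowed by a softer nitrogen nucleophile and by a methyl group on what it took, probably mistakenly, for the less electrophilic alkyne carbon; in the usual picture C5 is the more electrophilic of the two. It guessed a separate length for each contact at the transition state. The forecaster judged the step strongly exothermic and expected an early transition state with both new bonds still long. The forecaster thought partner A would lie high in energy, and it guessed a figure for the barrier from that.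

Now we go to the saddle point that the calculation optimises. There we find a single imaginary frequency of 268i cm-1, and along the path the bonds change in one stage.

We take the two contacts one at a time. The optimised structure has C2-C8 at 2.34 Å at the transition state; the forecast of 2.20 Å for C2-C8 turned out 0.14 Å too short, which counts as a hit. At the other end of the ring we see N7-C5 at 2.65 Å. The forecast of 2.65 Å for N7-C5 turned out exactly right, which counts as a hit. For scale, the same two bonds come out as C2-C8 at 1.42 Å at the product end of the path and N7-C5 at 1.38 Å.

Then we look at the mode itself: of the stretching of the two forming bonds in the imaginary mode, C2-C8 makes up 73%, and of the stretching of the two forming bonds in the imaginary mode, N7-C5 makes up 27%.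

For what comes next on the board, bond orders are Wiberg bond orders in the IAO basis, at B3LYP-D3(BJ)/def2-SVP. The saddle point carries a bond order of 0.20 for C2-C8 at the transition state and a bond order of 0.12 for N7-C5. Inside the partners stand a bond order of 1.42 for N3-N7, a bond order of 2.01 for C2-N3 and a bond order of 2.67 for C8-C5. In terms of progress, C2-C8 stands at 15% of its change in bond order, and N7-C5 stands at 9% of its change in bond order. We also note a synchronicity of 0.77 at the transition state. On average the two forming bonds stand at 12% of their change in bond order at the transition state. The blind forecast that the transition state would be early holds: this is an early transition state.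

Let us turn to the frontier orbitals of the two partners, where the gap from the HOMO of partner A to the LUMO of partner B at B3LYP-D3(BJ)/def2-SVP, 7.4 eV, is larger than the gap from the HOMO of partner B to the LUMO of partner A at B3LYP-D3(BJ)/def2-SVP, 4.9 eV.

Before we write any energy on the board, we fix the convention: here the level is ωB97M-V/def2-TZVP//B3LYP-D3(BJ)/def2-SVP in the gas phase, energies are told in electronic energy and a barrier is measured from the complex of the two partners, save where something else is named. We begin with the price of bending the partners into their saddle-point shapes, where the electronic distortion energy of partner A at B3LYP-D3(BJ)/def2-SVP in the gas phase, 6.9 kcal/mol, is larger than that of partner B, 3.2 kcal/mol. Against that distortion we set an electronic interaction energy of -8.9 kcal/mol between the two distorted partners at the transition state at B3LYP-D3(BJ)/def2-SVP in the gas phase. Over the whole path, the calculation arrives at a reaction energy that comes to -111.2 kcal/mol between the minima at the two ends of the path, in electronic energy at ωB97M-V/def2-TZVP//B3LYP-D3(BJ)/def2-SVP in the gas phase.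

Finally we come to the height of the saddle point, with a barrier that comes to 9.7 kcal/mol above the complex of the two partners, in electronic energy at ωB97M-V/def2-TZVP//B3LYP-D3(BJ)/def2-SVP in the gas phase. The blind forecast of 12.5 kcal/mol for the barrier in electronic energy above the complex of the two partners at ωB97M-V/def2-TZVP//B3LYP-D3(BJ)/def2-SVP in the gas phase turned out 2.8 kcal/mol too high.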